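Let us put the step on the board and read it slowly: `C[C:9](C)(/[CH:5]=[CH:3]/c1cccc([N+](=O)[O-])c1)[S:1][C:4]#[N:8]>>C[C:9](C)=[CH:5][C@@H:3](c1cccc([N+](=O)[O-])c1)[N:8]=[C:4]=[S:1]`. On the left, C9 carries two methyl groups and S1, and S1 is joined to C4, the carbon of the cyano group, whose other end is N8. C9 is also bonded to C5, which is joined by a double bond to C3. C3 carries a benzene ring with a nitro group in the meta position. On the right, N8 sits on C3, and N8, C4 and S1 form a cumulated chain. We can see N8-C3 form and S1-C9 break, while C5-C3 drops to a single bond, C4-N8 drops to a double bond, C9-C5 rises to a double bond and C4-S1 rises to a double bond. At the transition state the reacting atoms form a ring of six atoms.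

As drawn, from left to right, this step is a [3,3]-sigmatropic rearrangement of an allylic cyanate or thiocyanate to an isocyanate or isothiocyanate.

What should we look for from the structures alone? The forecaster reasoned that the two methyl groups on C9 should weaken the carbon-sulfur bond. It expected the aryl ring on C3 to lower the barrier through conjugation. The meta nitro group should damp that help. The forecaster expected the new benzylic carbon-nitrogen bond to cost something in the cyclic transition state. For the overall energy, the forecaster argued that the new carbon-nitrogen bond and cumulated chain should outweigh the carbon-sulfur bond and cyano group. A trisubstituted alkene would add further stabilization, while the lost conjugation between alkene and aryl ring would take some back. The forecaster expected a net release of energy.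

Now we need a convention for the energies. Unless the sentence names something else, read every energy as electronic energy at ωB97M-V/def2-TZVP on geometries from B3LYP-D3(BJ)/def2-SVP in the gas phase and every barrier as measured from the reactant at its lowest located minimum.

The calculation gives a barrier of 23.6 kcal/mol at ωB97M-V/def2-TZVP//B3LYP-D3(BJ)/def2-SVP in the gas phase, in electronic energy, above the reactant at its lowest located minimum. On the height of the climb, the blind forecast of 24.0 kcal/mol for the barrier in electronic energy above the reactant at its lowest located minimum at ωB97M-V/def2-TZVP//B3LYP-D3(BJ)/def2-SVP in the gas phase came out 0.4 kcal/mol too high, which counts as a hit.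

Let us keep the structures and change only the method. Level after level on the same structures (the saddle point and the minima on both sides, from B3LYP-D3(BJ)/def2-SVP), the barrier in electronic energy above the reactant at its lowest located minimum in the gas phase reads 14.5 kcal/mol at B3LYP-D3(BJ)/def2-SVP, 14.9 kcal/mol at B3LYP/6-31G(d), 22.6 kcal/mol at M06-2X/6-311+G(d,p), 18.8 kcal/mol at PBE0-D3(BJ)/def2-TZVP and 23.6 kcal/mol at ωB97M-V/def2-TZVP.

We now walk through these one at a time, starting from the level that made the geometries. Set against B3LYP-D3(BJ)/def2-SVP, B3LYP/6-31G(d)//B3LYP-D3(BJ)/def2-SVP moves the barrier, counted from the reactant at its lowest located minimum, by 0.4 kcal/mol: the two values count as about the same; both barriers are in electronic energy in the gas phase. Next on our list, set against B3LYP-D3(BJ)/def2-SVP, PBE0-D3(BJ)/def2-TZVP//B3LYP-D3(BJ)/def2-SVP raises the barrier, counted from the reactant at its lowest located minimum, by 4.3 kcal/mol; both barriers are in electronic energy in the gas phase. Third in our walk, set against B3LYP-D3(BJ)/def2-SVP, M06-2X/6-311+G(d,p)//B3LYP-D3(BJ)/def2-SVP raises the barrier, counted from the reactant at its lowest located minimum, by 8.1 kcal/mol; both barriers are in electronic energy in the gas phase.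

Continuum solvent comes last on the board, with two solvents and two models. For the first solvent, the barrier, counted from the reactant at its lowest located minimum, moves by 0.5 kcal/mol on the way from the gas phase into a conductor-like polarizable continuum model of toluene, at B3LYP-D3(BJ)/def2-SVP, in electronic energy: the two values count as about the same. With the other model of that solvent, the barrier, counted from the reactant at its lowest located minimum, falls by 1.3 kcal/mol on the way from the gas phase into the SMD (solvation model based on density) continuum model of toluene, at B3LYP-D3(BJ)/def2-SVP, in electronic energy. Turning to the second solvent, the barrier, counted from the reactant at its lowest located minimum, falls by 1.1 kcal/mol on the way from the gas phase into a conductor-like polarizable continuum model of acetonitrile, at B3LYP-D3(BJ)/def2-SVP, in electronic energy. With its other model, the barrier, counted from the reactant at its lowest located minimum, falls by 2.2 kcal/mol on the way from the gas phase into the SMD (solvation model based on density) continuum model of acetonitrile, at B3LYP-D3(BJ)/def2-SVP, in electronic energy.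

Where does the step lead? The path closes with a reaction energy of -7.4 kcal/mol at B3LYP-D3(BJ)/def2-SVP in the gas phase, in electronic energy, between the minima at the two ends of the path. We read a reaction energy of -1.2 kcal/mol at ωB97M-V/def2-TZVP//B3LYP-D3(BJ)/def2-SVP in the gas phase, in electronic energy, between the minima at the two ends of the path. The calculation finds a reaction energy of -1.7 kcal/mol at ωB97M-V/def2-TZVP//B3LYP-D3(BJ)/def2-SVP in the gas phase, in electronic energy, between the reactant and the product, each at its lowest located minimum. The blind forecast of -9.0 kcal/mol for the reaction energy in electronic energy between the reactant and the product, each at its lowest located minimum at ωB97M-V/def2-TZVP//B3LYP-D3(BJ)/def2-SVP in the gas phase came out 7.3 kcal/mol too low.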